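`N[C:4]1([C:2]2(O)C[CH:5]2[CH3:9])C[NH:8]1>>N/[C:4](C[NH2:8])=[C:2](\O)C[CH:5]=[CH2:9]` Of the ring nitrogen of the aziridine, the amino nitrogen and the hydroxyl-bearing carbon of the cyclopropane, whose charge changes most on the way to the transition state?

As drawn, the reactant joins a methyl-substituted cyclopropanol to an aziridine that also bears an amino group; the product is an open chain with an enol, an aminomethyl group and a terminal vinyl group. N8-H9 forms, while C9-H9, C5-C2 and N8-C4 break, and the reacting atoms form a ring of six at the transition state.

Reactant end of the path, transition state, product end: in that order, the named atoms' IAO charges, at B3LYP-D3(BJ)/def2-SVP, in e: H9 0.12, 0.19, 0.23; C9 -0.37, -0.46, -0.31; C5 -0.11, -0.05, -0.11; C2 0.20, 0.13, 0.10; C4 0.19, 0.14, 0.05; N8 -0.44, -0.59, -0.54. N8 is the ring nitrogen of the aziridine, bonded to the ring methylene and to the carbon that carries the amino group, and among the named atoms N8 has become more negative by 0.15 e on the way to the transition state, more than any other.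

The Wiberg bond orders (IAO basis, at B3LYP-D3(BJ)/def2-SVP) of the bonds that change, again at the reactant end of the path, the transition state and the product end: N8-H9 0.00, 0.35, 0.92; C9-H9 0.96, 0.58, 0.01; C5-C2 0.95, 0.56, 0.01; N8-C4 0.93, 0.24, 0.04; C5-C9 1.03, 1.20, 1.96; C2-C4 0.95, 1.26, 1.68. N8-C4 is the aziridine bond to the amino-bearing carbon, N8-H9 the link from that nitrogen to a hydrogen of the methyl group, and the calculation finds that at the transition state N8-C4, which breaks, has gone through 77% of its change in bond order, the most among the bonds that form or break, and N8-H9, which forms, through 38%, the least. The synchronicity at the transition state is 0.81: it is counted only over the bonds that form or break (N8-H9, C9-H9, C5-C2 and N8-C4), not over those that only change their order, and 1 would mean that all of them have gone through the same share of their change in bond order. N8-H9 makes up 51% of the stretching of the four forming and breaking bonds in the transition state's imaginary mode (1012i cm-1): the largest share. Reactant end of the path, transition state, product end: in that order, the sum of the Wiberg orders of the changing bonds that end at one atom: N8 (N8-H9 and N8-C4): 0.93, 0.59, 0.96, the transition state's the lowest of the three. For this opening of the cyclopropane and aziridine rings with transfer of the methyl hydrogen H9, the computed path has a 50.4 kcal/mol barrier in electronic energy above the minimum at the reactant end of the path at ωB97M-V/def2-TZVP//B3LYP-D3(BJ)/def2-SVP in the gas phase.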